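`N#C[c:2]1[cH:1][cH:3]o[cH:7]1.O=C/[CH:6]=[CH:4]/c1ccco1`

The ring in which the bonds change has six atoms at the saddle point, C3, C1, C2, C7, C6 and C4, and they carry their labels in the step as drawn, `N#C[c:2]1[cH:1][cH:3]o[cH:7]1.O=C/[CH:6]=[CH:4]/c1ccco1>>N#C[C:2]1=[CH:1][C@@H:3]2O[C@H:7]1[C@H:6](C=O)[C@H:4]2c1ccco1`.

The step drawn here, read from left to right, is a Diels-Alder reaction.

What are these atoms in the drawn structures? C3 and C7 are the two carbons bonded to the oxygen of the five-membered ring that carries the cyano group, and that cyano group stands on C2. In the other molecule, C6 carries the formyl group and C4 carries the furyl ring. The new bonds are C3-C4 and C7-C6. C1-C2 rises to a double bond, while C4-C6 drops to a single bond. C3-C1 drops to a single bond, and so does C2-C7. In the product, the oxygen bridges C3 and C7.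

A barrier is always a barrier at some level, so where do these structures come from? The saddle point and the minima on both sides were optimised at B3LYP-D3(BJ)/def2-SVP, and every other level here is a single point on those geometries. What does going to another level do to the barrier of this one saddle point? And how high is that barrier at each level?

Unless the sentence names something else, read every energy as electronic energy at B3LYP-D3(BJ)/def2-SVP in the gas phase and every barrier as measured from the separated molecules. Take the level with the same basis set: in electronic energy in the gas phase, the change from B3LYP-D3(BJ)/def2-SVP to B3LYP/def2-SVP//B3LYP-D3(BJ)/def2-SVP raises the barrier, counted from the separated molecules, by 10.4 kcal/mol. Next comes the level with another functional and another basis set: in electronic energy in the gas phase, the change from B3LYP-D3(BJ)/def2-SVP to ωB97M-V/def2-TZVP//B3LYP-D3(BJ)/def2-SVP raises the barrier, counted from the separated molecules, by 1.9 kcal/mol.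

That gives the shifts, and a sceptic still wants the barriers themselves. Keeping the structures of the saddle point and of the minima on both sides as B3LYP-D3(BJ)/def2-SVP gave them, the barrier in electronic energy above the separated molecules in the gas phase is 20.9 kcal/mol at B3LYP-D3(BJ)/def2-SVP, 31.3 kcal/mol at B3LYP/def2-SVP and 22.8 kcal/mol at ωB97M-V/def2-TZVP.

Now the two ends of the step. What separates the relaxed molecules on the left from the relaxed product on the right, and what does that number come to at each level? The step has a 0.0 kcal/mol reaction energy at B3LYP-D3(BJ)/def2-SVP in the gas phase, in electronic energy, between the separate, relaxed molecules of the two sides. Beside it stands a 9.7 kcal/mol reaction energy at B3LYP/def2-SVP//B3LYP-D3(BJ)/def2-SVP in the gas phase, in electronic energy, between the separate, relaxed molecules of the two sides. The third number for this step is a -6.5 kcal/mol reaction energy at ωB97M-V/def2-TZVP//B3LYP-D3(BJ)/def2-SVP in the gas phase, in electronic energy, between the separate, relaxed molecules of the two sides.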